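A chemist handed this problem would start where the forecaster started. It saw the two structures, the bonds that change, the level and the medium. Nothing of the calculation reached it: no energy, no length, no bond order.

The step on the page is `CCOC(=O)[C:8]#[N+:9][O-:4].C1CC1[C:3]#[CH:6]>>CCOC(=O)[c:8]1[n:9][o:4][cH:6][c:3]1C1CC1`. As drawn, from left to right, this step is a 1,3-dipolar cycloaddition of a nitrile oxide to an alkyne. Partner A is `CCOC(=O)[C:8]#[N+:9][O-:4]`, which bears O4, C8 and N9, and partner B is `[CH:6]#[C:3]C1CC1`, which bears C3 and C6.

Read the drawing first. In partner A the ester group sits on C8, and N9 stands between C8 and O4. In partner B the cyclopropyl group sits on C3, while C6 is the end of the triple bond that carries a hydrogen. Two bonds form, C8-C3 and O4-C6, and they close a ring of five atoms. The new carbon-carbon bond therefore joins the two carbons that carry the substituents.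

The forecaster reasoned that the ester group would lower the unoccupied orbital of partner A and make it a reactive partner. It thought the cyclopropyl group would polarise the alkyne only weakly. The forecaster expected the occupied orbital of the alkyne to do the main work with the unoccupied orbital of the nitrile oxide. It reasoned that this occupied orbital should have its largest coefficient on the terminal carbon, and it judged that this would favour the opposite orientation. The forecaster concluded that the path as drawn should be somewhat disfavoured, since it pairs the two substituted ends. The forecaster expected the barrier to include the cost of bringing two molecules together, and it thought the mismatch should add to that figure.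

The forecaster reasoned that the carbon-carbon bond should be the shorter one at the transition state because it should carry the main orbital interaction. It expected the oxygen-carbon bond to the terminal carbon to stay the longer one. The forecaster reasoned that a strongly exergonic step should reach its transition state early, with both forming bonds still long.

From here on the calculation speaks, and unless something else is named, an energy here is a free energy (low modes after Grimme, 1 atm) at B3LYP-D3(BJ)/def2-TZVP on geometries from B3LYP-D3(BJ)/def2-SVP in the gas phase and a barrier is counted from the separated molecules. Reshaping the two molecules and letting them interact make up the two sides of the ledger: the 19.0 kcal/mol of electronic energy to distort partner A, the 6.6 kcal/mol of electronic energy to distort partner B and the electronic interaction energy of -15.3 kcal/mol between them add up to the barrier of 10.3 kcal/mol in electronic energy above the separated molecules at B3LYP-D3(BJ)/def2-SVP in the gas phase. For the step as a whole the calculation arrives at a barrier that comes to 26.5 kcal/mol above the separated molecules, in free energy (low modes after Grimme, 1 atm) at B3LYP-D3(BJ)/def2-TZVP//B3LYP-D3(BJ)/def2-SVP in the gas phase. The blind forecast of 23.0 kcal/mol for the barrier in free energy (low modes after Grimme, 1 atm) above the separated molecules at B3LYP-D3(BJ)/def2-TZVP//B3LYP-D3(BJ)/def2-SVP in the gas phase came out 3.5 kcal/mol too low. The step also comes with a reaction energy of -57.1 kcal/mol between the separate, relaxed molecules of the two sides, in free energy (low modes after Grimme, 1 atm) at B3LYP-D3(BJ)/def2-TZVP//B3LYP-D3(BJ)/def2-SVP in the gas phase.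

Next, the geometry. The optimised structure has C8-C3 measuring 2.26 Å at the transition state. The forecast of 2.20 Å for C8-C3 came out 0.06 Å too short, which counts as a hit. On the oxygen side the same structure has O4-C6 measuring 2.34 Å. The forecast of 2.50 Å for O4-C6 came out 0.16 Å too long. For scale, the finished ring has C8-C3 measuring 1.44 Å at the product end of the path and O4-C6 measuring 1.35 Å.

A note on terms before going on: charges are IAO charges and bond orders are Wiberg bond orders in the IAO basis, at B3LYP-D3(BJ)/def2-SVP. Along the path the bonds change in one stage. The two new links show C8-C3 with a bond order of 0.26 at the transition state and O4-C6 with a bond order of 0.20. Within the two partners the structure has N9-O4 with a bond order of 1.48, C8-N9 with a bond order of 2.05 and C3-C6 with a bond order of 2.57. Between the molecules, partner A has taken up 0.05 e of charge at the transition state, and partner B has given up 0.05 e of charge at the transition state.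

How far have the new bonds come? C8-C3 has made 22% of its change in bond order at the transition state, and O4-C6 has made 17% of its change in bond order. On average the two forming bonds stand at 20% of their change in bond order. The blind forecast that the transition state would be early holds: the saddle point is early. For steps of this kind the more reliable ωB97M-V/def2-TZVP puts the reaction energy about 10 kcal/mol lower than B3LYP-D3(BJ)/def2-TZVP does, which would make it about -67 kcal/mol in free energy for this step.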